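Before any number is trusted, it is worth settling what the drawing alone says. One partner is `N#Cc1cccc([C:7]#[N+:2][O-:9])c1`. Its reacting unit is a chain of three atoms, C7, N2 and O9, with a formal positive charge on N2 and a formal negative charge on O9. C7 is bonded to a benzene ring, and that ring carries a cyano group in the meta position to C7. The other partner is `C[C:1](F)=[CH2:5]`, an alkene. Its C1 bears a methyl group and a fluorine atom, while C5 is a plain methylene end.

The product is `C[C@:1]1(F)[O:9][N:2]=[C:7](c2cccc(C#N)c2)[CH2:5]1`. Reading the labels across, C7-C5 forms and O9-C1 forms. The triple bond C7-N2 drops to a double bond, and the double bond C5-C1 drops to a single bond. The reacting atoms C7, N2, O9, C1 and C5 make up a ring of five atoms at the transition state. In the product, C1 has become a stereocentre that holds fluorine, methyl, O9 and C5.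

The drawing leaves several things open. Where on the path does the transition state lie? How high is it? Do the two new bonds close at the same pace, or does one trail the other? And does the path pass through one stage or several?

Two conventions must be fixed before any answer means something. On energies, what follows is electronic energy at B3LYP-D3(BJ)/def2-SVP in the gas phase wherever nothing else is named, with each barrier counted from the complex of the two partners. On bonding, the bond orders are of Wiberg's kind, in the IAO basis.

The thing to inspect at the top of the path is the pair of gaps between the partners, from C7 to C5 and from O9 to C1. In the calculation, 26% into the stretch of the path in which the bonds change, the electronic energy at B3LYP-D3(BJ)/def2-SVP in the gas phase stands at 16.8 kcal/mol above the complex of the two partners; C7-C5 is 2.23 Å long (bond order 0.29), O9-C1 is 2.43 Å long (0.16). As to the location of the saddle point, the transition state lies at 26% of the stretch of the path in which the bonds change; judged by how far the bond changes have come, the transition state is early.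

How much does the height depend on the method? The climb on the path's own surface comes out as a 16.8 kcal/mol barrier in electronic energy above the complex of the two partners at B3LYP-D3(BJ)/def2-SVP in the gas phase. A single-point energy on the same geometry yields a 19.1 kcal/mol barrier in electronic energy above the complex of the two partners at ωB97M-V/def2-TZVP//B3LYP-D3(BJ)/def2-SVP in the gas phase.

A sceptic next asks whether something hides between the summit and the product, such as a resting place with only one of the bonds made. The computed profile settles it: the path has a single stage.

That leaves the pacing of the two new bonds. What has to be known is the place at which each passes the midpoint of its own change. For the carbon-carbon bond, C7-C5 reaches half of its change at 39% of the stretch of the path in which the bonds change. For the carbon-oxygen bond, O9-C1 reaches half of its change at 59% of that stretch. As for the sequence, along the path O9-C1 lags behind C7-C5.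

What remains to look at is the product end, where the five-membered heterocycle is drawn closed and both contacts are drawn as single bonds. How do the two compare there, and where does the energy stand? Near the end of the computed path, 98% into the stretch of the path in which the bonds change, the electronic energy at B3LYP-D3(BJ)/def2-SVP in the gas phase stands at 35.9 kcal/mol below the complex of the two partners; C7-C5 is 1.54 Å long (bond order 0.99), O9-C1 is 1.58 Å long (0.84).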